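The reactant `C[CH:7](C)CC(C)(N)[C:1](=[O:8])[OH:9]` is an amino acid with a quaternary carbon next to the acid group. That carbon bears a methyl group, the amino group, the acid carbon C1 and a methylene group. The methylene group is bonded to C7, a carbon with two methyl groups and the single hydrogen H7. C1 has two oxygen atoms on it: the doubly bonded O8 and the hydroxyl oxygen O9.

Both channels join C7 to C1, so a four-membered carbon ring closes, and both hand H7 to an oxygen of the acid group. Written with labels, channel 1 is `CC(N)(C[CH:7](C)C)[C:1](O)=[O:8]>>CC1(N)C[C:7](C)(C)[C:1]1(O)[OH:8]`. Here C7-C1 forms, O8-H7 forms and C7-H7 breaks, and the product carries two hydroxyl groups on C1. Channel 2 is `CC(N)(C[CH:7](C)C)[C:1](=O)[OH:9]>>CC1(N)C[C:7](C)(C)[C:1]1=O.[OH2:9]`. Here C7-C1 forms, O9-H7 forms, C7-H7 breaks and C1-O9 breaks, giving a ring ketone and a separate molecule of water. In each channel the reacting atoms form a ring of four atoms at the transition state.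

From the structures alone, the forecaster reasoned that channel 1 would give up only the pi part of the carbon-oxygen double bond. It thought that this pi bond would be easy to polarise, and it thought that the amino group and the two methyl groups on C7 would help to carry the developing charge separation. Channel 2 was thought to ask for more in one event, since a whole carbon-oxygen single bond would have to be cut as well. The forecaster argued that the benefit of releasing water would come mostly beyond the saddle point. The forecaster expected that channel 1 would have the lower barrier, by a moderate margin.

Now the two saddle points, one question at a time. For what follows, the charges are IAO charges and the bond orders are of Wiberg's kind, in the IAO basis, at B3LYP-D3(BJ)/def2-SVP on the data set's geometries. On where the saddle points stand between the two sides: the transition state is central in both channels. In channel 1, on average the three forming and breaking bonds stand at 53% of their change in bond order at the transition state of channel 1. Among its bonds, at the transition state of channel 1, C7-C1 is less advanced than C7-H7, and C7-C1 and O8-H7 are about equally far along at the transition state of channel 1. In channel 2, on average the four forming and breaking bonds stand at 52% of their change in bond order at the transition state of channel 2. Among its bonds, at the transition state of channel 2, C7-H7 and C1-O9 are about equally far along, and at the transition state of channel 2, C7-C1 is less advanced than C1-O9. On what the two share: the two channels are about the same in the charge on C7 and the synchronicity, all at the transition state.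

Next the energies. Throughout, energies are given in electronic energy at B3LYP-D3/TZVP in the gas phase, unless something else is named, and a barrier is counted from the reactant as the data set optimised it on its own. The energies are the RGD1 data set's own, at B3LYP-D3/TZVP; the set assigned each saddle point to its reaction with a trained classifier and reports no path followed from any of them at a DFT level; bond orders and charges are ours, at B3LYP-D3(BJ)/def2-SVP on the data set's geometries. On the two barriers: the blind forecast that channel 1 would have the lower barrier does not hold: the barrier in electronic energy at B3LYP-D3/TZVP in the gas phase (above the reactant as the data set optimised it on its own) on channel 1, 91.1 kcal/mol, is higher than that on channel 2, 83.5 kcal/mol. The calculation finds that the barrier in electronic energy at B3LYP-D3/TZVP in the gas phase (above the reactant as the data set optimised it on its own) of channel 2 lies 7.6 kcal/mol below that of channel 1. By that measure channel 2 is favoured over channel 1, of the channels that the data set holds from this reactant. On the size of the gap: the blind forecast of 5.0 kcal/mol for the gap by which channel 1 would lie below the other, both barriers taken in electronic energy at B3LYP-D3/TZVP in the gas phase (above the reactant as the data set optimised it on its own), came out 12.6 kcal/mol too large. For the two product sides the calculation gives that the reaction energy in electronic energy at B3LYP-D3/TZVP in the gas phase (between the molecules of the two sides, each as the data set optimised it on its own) on channel 2, 32.2 kcal/mol, is higher than that on channel 1, 24.9 kcal/mol.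

What differs at the reacting atoms? For the hydrogen that changes hands, the calculation gives that the charge on H7 at the transition state of channel 2, 0.28 e, is more negative than that at the transition state of channel 1, 0.35 e. The oxygen that receives it carries -0.62 e on O8 at the transition state of channel 1, against -0.66 e on O9 at the transition state of channel 2. For the acid carbon, the calculation gives that the charge on C1 at the transition state of channel 1, 0.49 e, is more positive than that at the transition state of channel 2, 0.41 e. Does the charge on C1 go along with the barrier here? In this pair the lower barrier in electronic energy at B3LYP-D3/TZVP in the gas phase goes with the less positive charge on C1 at the transition state.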